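`C=[C:5]1[O:6][C:9](=O)[C@@:8]1(C)C(F)(F)F`

Look at C8 in the ring on the left of this step: it carries a methyl group and a trifluoromethyl group, its neighbour C9 carries the carbonyl oxygen, and C5 carries a methylene group outside the ring: `C=[C:5]1[O:6][C:9](=O)[C@@:8]1(C)C(F)(F)F>>C=[C:5]=[O:6].C[C:8](C(F)(F)F)=[C:9]=O`.

The step drawn here, read from left to right, is a [2+2] cycloreversion of a 4-alkylidene beta-lactone to two ketenes.

What do you have on the left? A single molecule, whose four-membered ring holds one oxygen atom. And on the right? Two molecules. One is the parent ketene, in which the methylene carbon is double-bonded to C5 and C5 is double-bonded to O6. The other is a ketene whose chain runs from C8 through C9 to the former carbonyl oxygen.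

Which bonds are gone? You can read that off the labels: C8-C5 breaks, and C9-O6 breaks. Those two breaks open the ring on opposite sides, which parts the C5-O6 unit from the C8-C9 unit. Which bonds are new? You will find no pair of atoms joined on the right that is apart on the left. What you find instead are two bonds that change in kind: C8-C9 rises to a double bond, and O6-C5 rises to a double bond. What becomes of C8 itself? It is a stereocentre as drawn on the left, and on the right it is a doubly bonded carbon that is a stereocentre no longer.

The two reaction energies told here are taken between the separate, relaxed molecules of the two sides, as the product side's energy less the reactant side's; the class is one in which one molecule becomes two; a single level serves throughout, B3LYP-D3(BJ)/def2-SVP in the gas phase, for geometries and harmonic frequencies too; free energies are for ideal gases at 298.15 K, each species at 1 atm. This step's reaction energy is 28.1 kcal/mol in electronic energy and 10.4 kcal/mol in free energy: a correction of -17.7 kcal/mol. One molecule ends as two, so vibration has turned into free motion: the entropy term alone comes to -14.4 kcal/mol; the rest of the correction, -3.3 kcal/mol, is zero-point energy and thermal enthalpy. Class aside, over 8,144 computed steps in which one molecule becomes two, none larger than 24 non-hydrogen atoms, the corrections have their median at -15.1 kcal/mol; -17.1 kcal/mol to -13.3 kcal/mol holds four in five; so a step of no known class is estimated by its electronic reaction energy less 15.1 kcal/mol, with 2.0 kcal/mol as the margin. That margin comes from the steps counted, most of which lose a small molecule, and does not hold for every class: many steps that split a molecule take off about 18 kcal/mol. In this one class 54 steps are counted: median correction -17.2 kcal/mol, four fifths of them between -17.7 kcal/mol and -16.9 kcal/mol; this step's own correction lies at the lower end of that range. The reaction energy in free energy of a further step of this class is estimated by its electronic reaction energy less 17.2 kcal/mol, the margin being 0.5 kcal/mol (how far that range reaches from its median); the two margins come from how far the corrections scatter; the error of the level itself is in neither. For this step the count of molecules alone leads to 13.0 kcal/mol, the calculation to 10.4 kcal/mol: a gap of 2.6 kcal/mol, outside the count's margin of 2.0 kcal/mol. With the class known, 28.1 kcal/mol less 17.2 kcal/mol comes to 10.9 kcal/mol, which leaves 0.5 kcal/mol to the computed 10.4 kcal/mol, inside the class's margin of 0.5 kcal/mol; the nearer estimate is the class's.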